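Start with what sits where. In `c1ccc([N-:2][N+:5]#[CH:9])cc1` the phenyl ring hangs on N2, N5 stands in the middle of the chain, and C9 at the far end carries one hydrogen. In `COC[C:8]#[CH:6]` the triple bond joins C8, which carries the methoxymethyl group, to C6, which carries one hydrogen. So each end of the chain has a carbon with a group on it and a carbon without one to choose from, and the molecule can lie down on the triple bond in two ways.

Here is the fork, written out with labels so I can keep the atoms straight. The substituted carbon at nitrogen path is `c1ccc([N-:2][N+:5]#[CH:9])cc1.COC[C:8]#[CH:6]>>COC[c:8]1[n:2](-c2ccccc2)[n:5][cH:9][cH:6]1`: C9-C6 forms and N2-C8 forms. That gives `COC[c:8]1[cH:6][cH:9][n:5][n:2]1-c1ccccc1`, where the ring runs C8, N2, N5, C9, C6, and the methoxymethyl group on C8 stands right next to the phenyl ring on N2. The substituted carbon at carbon path is `c1ccc([N-:2][N+:5]#[CH:9])cc1.COC[C:8]#[CH:6]>>COC[c:8]1[cH:9][n:5][n:2](-c2ccccc2)[cH:6]1`: C9-C8 forms and N2-C6 forms. That gives `COC[c:8]1[cH:9][n:5][n:2](-c2ccccc2)[cH:6]1`, where the ring runs C8, C9, N5, N2, C6, and the hydrogen-bearing C6 stands between the two substituted ring atoms. Each product is a five-membered ring with two nitrogens side by side. The same atoms go into both, and only the connections differ.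

The forecaster reasoned that the methoxymethyl group would be a weak and mostly inductive substituent. It reasoned that the choice would then rest on the intrinsic polarization of the two molecules. The forecaster argued that the carbon end of the dipole would seek the alkyne carbon with the larger coefficient in the vacant orbital, and that this carbon would be C6. The forecaster expected that the substituted carbon at nitrogen path would have the lower barrier. It thought that a weak substituent would keep the two barriers close.

What follows is electronic energy at ωB97M-V/def2-TZVP on geometries from B3LYP-D3(BJ)/def2-SVP in the gas phase, with each barrier counted from the separated molecules, wherever nothing else is named. Now the two barriers. The blind forecast that the substituted carbon at nitrogen path would have the lower barrier holds: the barrier in electronic energy above the separated molecules at ωB97M-V/def2-TZVP//B3LYP-D3(BJ)/def2-SVP in the gas phase on the substituted carbon at nitrogen path, 6.4 kcal/mol, is lower than that on the substituted carbon at carbon path, 8.0 kcal/mol. The blind forecast of 1.5 kcal/mol for the gap by which the substituted carbon at nitrogen path would lie below the other, both barriers taken in electronic energy above the separated molecules at ωB97M-V/def2-TZVP//B3LYP-D3(BJ)/def2-SVP in the gas phase, came out 0.1 kcal/mol too small, which counts as a hit.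

Next, the transition states, one path at a time. At each of them the reacting atoms form a ring of five atoms. The bond orders are of Wiberg's kind, in the IAO basis, at B3LYP-D3(BJ)/def2-SVP. C9-C6 stands at 18% of its change in bond order at the transition state of the substituted carbon at nitrogen path, and N2-C8 stands at 11% of its change in bond order.

Over to the other fork. C9-C8 stands at 17% of its change in bond order at the transition state of the substituted carbon at carbon path, and N2-C6 stands at 14% of its change in bond order. At the transition state of the substituted carbon at carbon path, C9-C8 and N2-C6 are about equally far along.

Back to the barriers, to write the gap down on its own. The barrier in electronic energy above the separated molecules at ωB97M-V/def2-TZVP//B3LYP-D3(BJ)/def2-SVP in the gas phase of the substituted carbon at carbon path lies 1.6 kcal/mol above that of the substituted carbon at nitrogen path. The substituted carbon at nitrogen path is favoured over the substituted carbon at carbon path, of the paths computed.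

What sets the two transition states apart? Begin with how far the forming bonds have come. The mean share of their change in bond order that the two forming bonds have made at the transition state of the substituted carbon at nitrogen path, 15%, and that at the transition state of the substituted carbon at carbon path, 16%, are about the same. Then the balance between the two forming bonds at each transition state. The synchronicity at the transition state of the substituted carbon at carbon path, 0.90, is larger than that at the transition state of the substituted carbon at nitrogen path, 0.78. As for the position along the path, the transition state is early in both paths.

Now the product side, the two rings drawn above. The reaction energy in electronic energy between the separate, relaxed molecules of the two sides at ωB97M-V/def2-TZVP//B3LYP-D3(BJ)/def2-SVP in the gas phase on the substituted carbon at carbon path, -110.5 kcal/mol, is higher than that on the substituted carbon at nitrogen path, -112.1 kcal/mol.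

One more pair of barriers belongs in these notes, for later comparison with the pair above. The barrier in electronic energy above the separated molecules at B3LYP-D3(BJ)/def2-SVP in the gas phase on the substituted carbon at carbon path, 4.6 kcal/mol, is higher than that on the substituted carbon at nitrogen path, 2.9 kcal/mol.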